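Study note on one shift. The forecaster could see the structures, the bonds that change, the level, the medium and the question asked. It could see no number of the calculation.

The step as drawn: `C[C:7]([C:4](=O)[CH2:6]N)=[CH2:1]>>C[C:7](=[C:4]=O)[CH2:1][CH2:6]N`. In the reactant C4 is the carbonyl carbon. It is bonded to C6, which carries the amino group, and to C7, which carries the methyl group and a double bond to the methylene end C1. In the product C6 is bonded to C1, and C4 sits between C7 and the oxygen with a double bond on each side. So C6 moves from C4 to C1: C6-C1 forms, C6-C4 breaks, C4-C7 rises to a double bond and C7-C1 drops to a single bond. No hydrogen moves, and the amino and methyl groups stay where they are. At the transition state the reacting atoms form a ring of four atoms.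

The forecaster reasoned that this shift of a saturated carbon across three carbons had no allowed suprafacial path with retention. It expected either inversion at C6 or a transition state with strong diradical character. The forecaster thought the amino group and the carbonyl oxygen would ease the barrier somewhat, and that the climb would stay out of thermal reach under mild conditions. It reasoned that the carbonyl group would lose its conjugation with the alkene on the way to the ketene. The step should then cost energy, and the transition state should lie on the product side and be late. The forecaster expected C6-C1 to be fairly far on, with C6-C4 stretched to a similar distance and slightly the longer of the two.

Now the calculation. The path runs over a saddle point with a single imaginary frequency of 682i cm-1. Unless something else is named, an energy here is an electronic energy at M06-2X/def2-TZVP on geometries from B3LYP-D3(BJ)/def2-SVP in the gas phase, and a barrier is counted from the minimum at the reactant end of the path. With the saddle point and the minima on both sides kept as optimised at B3LYP-D3(BJ)/def2-SVP, the barrier in electronic energy above the minimum at the reactant end of the path in the gas phase comes to 81.0 kcal/mol at B3LYP-D3(BJ)/def2-SVP, 89.4 kcal/mol at ωB97M-V/def2-TZVP and 88.9 kcal/mol at M06-2X/def2-TZVP. The blind forecast of 62.0 kcal/mol for the barrier in electronic energy above the minimum at the reactant end of the path at M06-2X/def2-TZVP//B3LYP-D3(BJ)/def2-SVP in the gas phase came out 26.9 kcal/mol too low. Between the two ends of the path stands a reaction energy in electronic energy between the minima at the two ends of the path at M06-2X/def2-TZVP//B3LYP-D3(BJ)/def2-SVP in the gas phase that comes to 6.7 kcal/mol.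

Next the geometry, starting on the breaking side. The reactant has C6-C4 at 1.53 Å at the reactant end of the path, and the saddle point has C6-C4 at 2.35 Å at the transition state. The forecast of 2.15 Å for C6-C4 came out 0.20 Å too short. On the forming side, the product has C6-C1 at 1.54 Å at the product end of the path, and the saddle point has C6-C1 at 2.47 Å at the transition state. The forecast of 2.05 Å for C6-C1 came out 0.42 Å too short.

Then the electronic side of the same structure. The charges are IAO charges and the bond orders are of Wiberg's kind, in the IAO basis, at B3LYP-D3(BJ)/def2-SVP. The migrating carbon C6 carries -0.17 e on C6 at the reactant end of the path, and at the saddle point -0.22 e on C6 at the transition state. Its old partner has 0.34 e on C4 at the reactant end of the path, and at the saddle point 0.32 e on C4 at the transition state. Its new partner has -0.27 e on C1 at the reactant end of the path, and at the saddle point -0.25 e on C1 at the transition state.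

For the two bonds to C6, the saddle point shows a bond order of 0.34 for C6-C1 and a bond order of 0.29 for C6-C4. Along the carbon chain it shows a bond order of 1.47 for C4-C7 and a bond order of 1.29 for C7-C1. The motion over the saddle point is shared out as well: C6-C4 makes up 77% of the stretching of the two forming and breaking bonds in the imaginary mode, and C6-C1 makes up 23% of the stretching of the two forming and breaking bonds in the imaginary mode. Along the path the bonds change in one stage. C6-C1 has made 34% of its change in bond order at the transition state, and C6-C4 has made 71% of its change in bond order. The two forming and breaking bonds have made 53% of their change in bond order on average. The blind forecast that the transition state would be late does not hold: the transition state is central.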